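A: Both channels share one reactant, `[CH3:1][N:8]1[CH2:9]C1(C)C`: a three-membered ring of one nitrogen and two carbons, with a methyl group on the nitrogen N8 and two methyl groups on one ring carbon. The other ring carbon, C9, carries hydrogens, and in both channels C9 gives one of them up.

B: Where does that hydrogen sit in the product?

A: That is the fork. In channel 2, written `CC1(C)[N:8](C)[CH2:9]1>>CC1(C)[NH+:8](C)[CH-:9]1`, C9-H9a breaks and N8-H9a forms. The hydrogen is found on the neighbouring ring atom, the ring is kept, and the product `C[NH+:8]1[CH-:9]C1(C)C` is one molecule with a formal plus on N8 and a formal minus on C9.

B: And channel 1?

A: It reads `CC1(C)[N:8]([CH3:1])[CH2:9]1>>CC1(C)[N+:8]([CH2-:1])=[CH:9]1.[H][H]`. Here C9-H9b breaks, C1-H1 on the methyl group at nitrogen breaks as well, and H1-H9b forms. The product side holds dihydrogen beside `[CH2-:1][N+:8]1=[CH:9]C1(C)C`, drawn with a double bond between N8 and C9 and a formal minus on C1.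

B: Two changing bonds against three, then. How far has each set come at its saddle point? How evenly do the bonds share the change? How high is each barrier?

A: A word on the measures before the shares: by bond order is meant the Wiberg bond order in the IAO basis, by charge the IAO charge, at B3LYP-D3(BJ)/def2-SVP on the data set's geometries. For the hydrogen shift, the two forming and breaking bonds have made 61% of their change in bond order on average at the transition state of channel 2. For the loss of dihydrogen, the three forming and breaking bonds have made 69% of their change in bond order on average at the transition state of channel 1.

B: What does that say on the position of the two saddle points?

A: On position, the transition state is late in both channels.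

B: Within channel 1, does one of the two carbon-hydrogen bonds stand apart?

A: For the breaking pair, C1-H1 and C9-H9b are about equally far along at the transition state of channel 1. For the ring carbon's bond and the new one, C9-H9b and H1-H9b are about equally far along at the transition state of channel 1.

B: And the evenness, channel against channel?

A: The computed values say this much: the synchronicity at the transition state of channel 1, 0.98, and that at the transition state of channel 2, 0.97, are about the same.

B: Then look at the hydrogens themselves. What charge does each carry?

A: The migrating hydrogen has a charge of 0.27 e on H9a at the transition state of channel 2, between a charge of -0.39 e on C9 and a charge of -0.26 e on N8.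

B: And the two hydrogens that pair up?

A: There the calculation finds a charge of -0.07 e on H1 at the transition state of channel 1 and a charge of 0.00 e on H9b. Their carbons show a charge of -0.25 e on C1 and a charge of -0.19 e on C9.

B: Now the energies. On what footing?

A: The convention is this: what follows is electronic energy at ωB97X-D3/def2-TZVP in the gas phase wherever nothing else is named, with each barrier counted from the reactant as the data set optimised it. The energies at ωB97X-D3/def2-TZVP are those of the data set of Grambow, Pattanaik and Green; the set checked for each saddle point that the motion of the imaginary mode fits the bonds that change and reports no path followed down from any of them; bond orders, charges and any energy named at B3LYP-D3(BJ)/def2-SVP are ours, on the data set's geometries.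

B: What do the two product sides come to?

A: Side by side, the reaction energy in electronic energy at ωB97X-D3/def2-TZVP in the gas phase (between the two sides as the data set optimised them) on channel 1, 75.8 kcal/mol, is higher than that on channel 2, 50.7 kcal/mol.

B: And the barriers?

A: Computed for the two saddle points, from channel 1 to channel 2 the barrier in electronic energy at ωB97X-D3/def2-TZVP in the gas phase (above the reactant as the data set optimised it) goes down by 21.6 kcal/mol, from 90.3 kcal/mol to 68.7 kcal/mol.

B: What may be said of the outcome?

A: No winner is named among these channels: the data set holds further channels from this reactant that are not told here.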